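Student: How high is the barrier when this ring loses dinitrogen, and does it depend on which alkene forms?

Tutor: Start with what the drawing shows. The reactant `C[C@H]1C=C(C2OCCO2)CN=N1` is a six-membered ring of four carbons and two nitrogens, and those two nitrogens share a double bond. With labels it is `C[C@H:5]1[CH:2]=[C:6](C2OCCO2)[CH2:9][N:1]=[N:8]1`. Now go round the reacting atoms one at a time. C5 is bonded to N8 and carries a methyl group and one hydrogen. C2, its neighbour, bears one hydrogen and is doubly bonded to C6. C6 carries the dioxolanyl group, a five-membered ring with two oxygens. C9 is a methylene carbon between C6 and N1. The Z-alkene path starts from `C[C@@H:5]1[CH:2]=[C:6](C2OCCO2)[CH2:9][N:1]=[N:8]1`, drawn with the opposite handedness at C5. The two labelled drawings are mirror images, and the choice of hand is arbitrary: either enantiomer can take either path, to the E-alkene or to the Z-alkene.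

Which bonds must change? C5-N8 and C9-N1 break, and the two nitrogens leave as `[N:1]#[N:8]`. C5-C2 rises to a double bond, C6-C9 rises to a double bond, C2-C6 drops to a single bond, and N1-N8 becomes the triple bond of dinitrogen. The whole step, for the E-alkene, is `C[C@H:5]1[CH:2]=[C:6](C2OCCO2)[CH2:9][N:1]=[N:8]1>>C/[CH:5]=[CH:2]/[C:6](C1OCCO1)=[CH2:9].[N:1]#[N:8]`.

Both paths make and break the same bonds, and they go by different names. The E-alkene path ends at `[CH2:9]=[C:6](/[CH:2]=[CH:5]/C)C1OCCO1`, the Z-alkene path at `[CH2:9]=[C:6](/[CH:2]=[CH:5]\C)C1OCCO1`. The methyl group on C5 and the carbon C6 stand trans across C5-C2 in the E-alkene and cis in the Z-alkene.

From these structures alone, what would one expect? The forecaster pictured the methyl group on C5 turning outward or inward as the ring opens. It reasoned that an outward methyl group would end up in the E-alkene, and that an inward one would end up in the Z-alkene. It thought that the inward methyl group would be pushed toward the inner hydrogen on C9. The forecaster reasoned that the Z-alkene would be the less stable diene, and that part of this penalty would be felt in the barrier. The forecaster expected that the E-alkene path would have the lower barrier, and it guessed a size for the gap.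

Energies are given in electronic energy at ωB97M-V/def2-TZVP//B3LYP-D3(BJ)/def2-SVP in the gas phase, unless something else is named, and a barrier is counted from the reactant at its lowest located minimum. Turning to the two barriers, the blind forecast that the E-alkene path would have the lower barrier holds: the barrier in electronic energy above the reactant at its lowest located minimum at ωB97M-V/def2-TZVP//B3LYP-D3(BJ)/def2-SVP in the gas phase on the E-alkene path, 12.4 kcal/mol, is lower than that on the Z-alkene path, 18.1 kcal/mol. The blind forecast of 4.0 kcal/mol for the gap by which the E-alkene path would lie below the other, both barriers taken in electronic energy above the reactant at its lowest located minimum at ωB97M-V/def2-TZVP//B3LYP-D3(BJ)/def2-SVP in the gas phase, came out 1.7 kcal/mol too small, which counts as a hit.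

In the calculation, the E-alkene path is favoured over the Z-alkene path, of the paths computed, and the barrier in electronic energy above the reactant at its lowest located minimum at ωB97M-V/def2-TZVP//B3LYP-D3(BJ)/def2-SVP in the gas phase of the Z-alkene path lies 5.7 kcal/mol above that of the E-alkene path.

What sets the two transition states apart? Follow the two breaking bonds. How far a bond has come needs a measure, and here the bond orders are of Wiberg's kind, in the IAO basis, at B3LYP-D3(BJ)/def2-SVP. Take the E-alkene path: C5-N8 has covered 40% of the way to its product bond order at the E-alkene transition state, and C5-N8 and C9-N1 are about equally far along at the E-alkene transition state. Set beside the Z-alkene transition state, that bond shows a difference: the share of its change in bond order that C5-N8 has made at the Z-alkene transition state, 46%, is larger than that at the E-alkene transition state, 40%. For the remaining measures of the two saddle points, the two paths are about the same in the mean share of their change in bond order that the two breaking bonds have made, the share of its change in bond order that C9-N1 has made and the synchronicity, all at the transition state.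

The whole step from ring to diene and dinitrogen can be compared as well: the reaction energy in electronic energy between the separate, relaxed molecules of the two sides at ωB97M-V/def2-TZVP//B3LYP-D3(BJ)/def2-SVP in the gas phase on the E-alkene path, -34.9 kcal/mol, is lower than that on the Z-alkene path, -32.4 kcal/mol.

The method that supplied the geometries gives a second pair of barriers: the barrier in electronic energy above the reactant at its lowest located minimum at B3LYP-D3(BJ)/def2-SVP in the gas phase on the Z-alkene path, 14.4 kcal/mol, is higher than that on the E-alkene path, 8.8 kcal/mol.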